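`CCC(=O)C[N:5]1CCCC1.[CH3:8][Br:4]`

Notes to self on what "the barrier" means for one saddle point.

Start with the structures. N5 carries no hydrogen: it sits in a saturated ring and has one substituent outside that ring, a methylene group leading to a carbonyl carbon, with an ethyl group on the other side of the carbonyl. The ring holds five atoms, four of them carbon. The other molecule is just C8 with three hydrogens and Br4.

As drawn, the step is `CCC(=O)C[N:5]1CCCC1.[CH3:8][Br:4]>>CCC(=O)C[N+:5]1([CH3:8])CCCC1.[Br-:4]`. N5-C8 forms and C8-Br4 breaks in the same step. N5 ends up with four bonds to carbon and a formal positive charge, and Br4 leaves as the anion `[Br-]`. The step drawn here, read from left to right, is a Menshutkin reaction (an amine with an alkyl halide).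

So what do I write down when somebody asks for the barrier of this step? How high is it, counted from where, and at which level of theory? Does one saddle point give one number or several?

What follows is electronic energy at ωB97M-V/def2-TZVP on geometries from B3LYP-D3(BJ)/ma-def2-SVP (with p functions on hydrogen) in a conductor-like polarizable continuum model of acetonitrile wherever nothing else is named, with each barrier counted from the separated molecules; the geometries were optimised in that medium too. The climb to the saddle point comes out as a barrier in electronic energy above the separated molecules at ωB97M-V/def2-TZVP//B3LYP-D3(BJ)/ma-def2-SVP (with p functions on hydrogen) in a conductor-like polarizable continuum model of acetonitrile that comes to 13.0 kcal/mol.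

Which starting point am I counting from, though? The separated molecules are one choice, and the complex that the two partners form is another. Counted that way, the calculation has a barrier in electronic energy above the complex of the two partners at ωB97M-V/def2-TZVP//B3LYP-D3(BJ)/ma-def2-SVP (with p functions on hydrogen) in a conductor-like polarizable continuum model of acetonitrile that comes to 12.4 kcal/mol. How far apart do the two zeros lie at the level of the geometries? The barrier in electronic energy at B3LYP-D3(BJ)/ma-def2-SVP (with p functions on hydrogen) in a conductor-like polarizable continuum model of acetonitrile counted from the complex of the two partners and that counted from the separated molecules lie 0.9 kcal/mol apart, which counts as about the same. The depth of the complex is no sharp number here: in a double-zeta basis close partners borrow each other's basis functions, and that lowers both the complex and the transition state by a few kcal/mol against the separated molecules.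

Now keep the saddle point and the minima as they are and swap the level of theory. What does each level give? The barrier in electronic energy above the separated molecules in a conductor-like polarizable continuum model of acetonitrile, always with the saddle point and the minima on both sides as optimised at B3LYP-D3(BJ)/ma-def2-SVP (with p functions on hydrogen), comes to 6.9 kcal/mol at B3LYP-D3(BJ)/ma-def2-SVP (with p functions on hydrogen), 10.8 kcal/mol at PBE0-D3(BJ)/def2-TZVP, 12.8 kcal/mol at ωB97X-D/def2-TZVP and 13.0 kcal/mol at ωB97M-V/def2-TZVP.

Now the other end of the path: where does the step lead? The path has a reaction energy in electronic energy between the minima at the two ends of the path at B3LYP-D3(BJ)/ma-def2-SVP (with p functions on hydrogen) in a conductor-like polarizable continuum model of acetonitrile that comes to -26.2 kcal/mol. The step has a reaction energy in electronic energy between the minima at the two ends of the path at ωB97M-V/def2-TZVP//B3LYP-D3(BJ)/ma-def2-SVP (with p functions on hydrogen) in a conductor-like polarizable continuum model of acetonitrile that comes to -24.4 kcal/mol.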